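What could the forecaster see? Only the drawn structures, the list of changing bonds, and the method to be used. It saw no energy, no length, no bond order. I put myself in the same seat and read the structures myself.

The reaction is `O=[CH:9]O.O[CH:3]=[O:1]>>O=[C:9](O)[O:1][CH2:3]O`. Both reactants are the same molecule, `O=CO`. In one of them I care about the hydrogen H9 on carbon C9. In the other I care about carbon C3 and its doubly bonded oxygen O1. The product is a single molecule, `O=[C:9](O)[O:1][CH2:3]O`. I compare the drawings. C9-H9 breaks. H9-C3 forms. C9-O1 forms. C3-O1 drops to a single bond. The reacting atoms are C9, H9, C3 and O1. I commit to that bookkeeping and go on.

Now the forecast. The forecaster reasoned that a ring this small would be costly to close. It reasoned that a strong carbon-hydrogen bond would have to be given up with no catalyst to help. It thought C3 should be a poor acceptor for H9, because the hydroxyl group on C3 would feed electron density into it. The forecaster therefore expected a very high barrier. It argued that some relief should come from C9, which it pictured as an acylium-like centre supported by its own oxygens. It expected O1 to turn alkoxide-like and to pair with that centre. After this correction its guessed barrier remained very high.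

For the look of the transition state, the forecaster assumed that the two sides would lie close in energy. The forecaster concluded that the transition state should be central. It expected H9 to sit roughly between its two carbons, and it guessed the H9-C3 distance from that. For C9-O1 the forecaster thought that a bond between heavy atoms would be the slower one to develop, but that the small ring should keep the two atoms close. It thought the pairing of C9 with O1 might shorten the contact, but it kept its guessed length.

That is the forecast. I turn to the calculation.

The RGD1 data set gives the saddle point and the energies: electronic energies at B3LYP-D3/TZVP in the gas phase, each side as the set optimised it, each molecule on its own. Ours, on the set's geometries, are the bond orders (Wiberg, IAO basis) and the IAO charges, at B3LYP-D3(BJ)/def2-SVP. The set assigned the saddle point to this reaction with a trained classifier, and it reports no path followed from it at a DFT level.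

I take the geometry before the energies. The hydrogen comes up as my opening question. The optimised saddle point has H9-C3 at 1.50 Å at the transition state. On this distance, the forecast of 1.45 Å for H9-C3 was 0.05 Å too short, which counts as a hit. The bond that H9 gives up I note beside it: the same structure shows C9-H9 at 1.31 Å.

Next the contact between the two heavy atoms. Here I find C9-O1 at 1.66 Å. The forecast of 1.80 Å for C9-O1 was 0.14 Å too long, which counts as a hit.

Lengths are one view. Bond orders are the other. How far has each bond come? For the two bonds at C9: C9-O1 stands at 50% of its change in bond order, and C9-H9 stands at 46% of its change in bond order. I set them side by side: at the transition state, C9-O1 and C9-H9 are about equally far along. For the new bond to hydrogen, H9-C3 stands at 36% of its change in bond order at the transition state. By this measure C9-O1 is ahead of H9-C3, so the guess that the bond between heavy atoms would be the slower one to develop does not hold. The fourth bond of the ring shows a C3-O1 bond order of 1.16. Over the whole set, the three forming and breaking bonds have made 44% of their change in bond order on average. The calculation also assigns a synchronicity of 0.91 at the transition state. As to where the saddle point stands between the two sides: the blind forecast that the transition state would be central holds: this is a central transition state.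

Now the energies. I take the balance of the two sides at the head of the list. The computed result is a -13.7 kcal/mol reaction energy. For the way back, the data set has a 76.7 kcal/mol reverse barrier above the product. The forward climb remains. It comes out as a 63.0 kcal/mol barrier above the separate reactants. Against that number, the blind forecast of 76.0 kcal/mol for the barrier was 13.0 kcal/mol too high.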